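What can I read from the structures of this step, `C/[N:8]=[N+:9](\C)[N-:7]C(=O)C(F)(F)F.C[C:4]([N+](=O)[O-])=[CH2:2]>>C[N:8]1[N:9](C)[N:7](C(=O)C(F)(F)F)[C@:4](C)([N+](=O)[O-])[CH2:2]1`, and how far does that reading carry to a further step of its class?

The ring of atoms in which the bonds change has five members: N7, N9 and N8 from one molecule, C4 and C2 from the other. As drawn, from left to right, this step is a 1,3-dipolar cycloaddition of an azimine to an alkene.

Start with the azimine, `C/[N:8]=[N+:9](\C)[N-:7]C(=O)C(F)(F)F`, an open chain of three nitrogens. N8 is double-bonded to N9, N9 bears the formal positive charge, and N7, at the other end of the chain, bears the formal negative charge. N8 and N9 each carry a methyl group, and N7 carries a trifluoroacetyl group.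

The alkene, `C[C:4]([N+](=O)[O-])=[CH2:2]`, has its double bond between C2 and C4. C2 is an unsubstituted methylene end, and C4 carries a methyl group and a nitro group.

The product side is one neutral molecule, `C[N:8]1[N:9](C)[N:7](C(=O)C(F)(F)F)[C@:4](C)([N+](=O)[O-])[CH2:2]1`, a saturated ring of three nitrogens and two carbons. Two bonds form: N8-C2 joins the methyl-bearing end of the chain to the methylene end, and N7-C4 joins the acylated end of the chain to the carbon with the nitro group. N9, the middle atom of the chain, is bonded to neither carbon. N8-N9 drops to a single bond, and C2-C4 drops to a single bond. The formal charges on N9 and N7 are gone from the drawn ring. C4 is a stereocentre in the product, drawn with one configuration.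

The geometries, the harmonic frequencies and the energies all come from one level, B3LYP-D3(BJ)/def2-SVP in the gas phase; in this class two molecules become one; the two reaction energies told here are taken between the separate, relaxed molecules of the two sides, as the product side's energy less the reactant side's; each species counts as an ideal gas at 1 atm, 298.15 K. The correction of this step is +20.1 kcal/mol: its reaction energy is -46.7 kcal/mol in electronic energy and -26.6 kcal/mol in free energy. The entropy term alone comes to +16.8 kcal/mol: the product is one molecule where two moved and turned freely, and that motion is now vibration; zero-point energy and thermal enthalpy make up the other +3.3 kcal/mol of the correction. Across all classes, over 22,021 computed steps in which two molecules become one (none larger than 28 non-hydrogen atoms), the correction has a median of +18.1 kcal/mol, and four in five lie between +16.1 kcal/mol and +19.7 kcal/mol; a step of an unknown class can go by this: add 18.1 kcal/mol to its electronic reaction energy, give or take 2.0 kcal/mol. The margin is too narrow for some kinds of joining, though, whose correction is only about 15 kcal/mol. Set apart as this class, 232 counted steps show a median correction of +19.0 kcal/mol, with +17.4 kcal/mol to +19.8 kcal/mol for four in five; this step's own correction lies over that range. The reaction energy in free energy of a further step of this class is estimated by its electronic reaction energy plus 19.0 kcal/mol, the margin being 1.6 kcal/mol (how far that range reaches from its median); it is the correction's spread that the margin measures: how accurate the reaction energy is at this level is another matter. On this step the coarser rule gives -28.6 kcal/mol against -26.6 kcal/mol computed: 2.0 kcal/mol apart, inside the coarser rule's margin of 2.0 kcal/mol. By the class's median, -46.7 kcal/mol plus 19.0 kcal/mol, the estimate for this step is -27.7 kcal/mol: a gap of 1.1 kcal/mol to the computed -26.6 kcal/mol, inside the class's margin of 1.6 kcal/mol; the nearer estimate is the class's; since the class's margin is the longer side of the class's range, a step beyond the end nearer the median can still lie inside that margin.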